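Question: how high is the barrier of the step `COC(OC)[C@H]1C[C@@H:4]2[N:1]=[N:5][C@H:7]1[CH:8]=[N:3]2>>COC(OC)[C@H]1C[CH:4]=[N:3][CH:8]=[CH:7]1.[N:5]#[N:1]`, and how does the number depend on the kind of energy and on the starting point of the count?

C4 and C7 are the two bridgeheads of the reactant, and each carries one hydrogen. C4 is bonded to N1, to N3 and to the ring methylene. C7 is bonded to N5, to C8 and to the ring carbon that bears the dimethoxymethyl group. That group therefore sits next to C7, and the methylene next to C4. The azo bridge runs through N1 and N5, and the imine bridge runs through N3 and C8.

As drawn, from left to right, this step is a retro-Diels-Alder loss of dinitrogen from the bicyclic adduct of an azine and an alkene.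

Two bonds break, C7-N5 and N1-C4. N5-N1 rises to the triple bond of dinitrogen. C4-N3 and C7-C8 rise to double bonds, and N3-C8 drops to a single bond.

From these structures one would expect the azo bridge to be a good leaving fragment. The forecaster reasoned that the imine bridge should stabilise the transition state through a cyclic array of electrons. One would also expect the new nitrogen-nitrogen triple bond to supply the driving force. The forecaster thought that the conjugated ring should add delocalization and that the step should run downhill.

Now for the height of the barrier. Unless something else is named, barriers are counted from the reactant at its lowest located minimum and given in electronic energy, in the gas phase, at ωB97M-V/def2-TZVP//B3LYP-D3(BJ)/def2-SVP. The loss of dinitrogen has a barrier of 11.0 kcal/mol at ωB97M-V/def2-TZVP//B3LYP-D3(BJ)/def2-SVP in the gas phase, in electronic energy, above the reactant at its lowest located minimum. The blind forecast of 27.0 kcal/mol for the barrier in electronic energy above the reactant at its lowest located minimum at ωB97M-V/def2-TZVP//B3LYP-D3(BJ)/def2-SVP in the gas phase was 16.0 kcal/mol too high.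

The next term is the vibrational one, and with it the step has a barrier of 9.1 kcal/mol at ωB97M-V/def2-TZVP//B3LYP-D3(BJ)/def2-SVP in the gas phase, in electronic energy with zero-point energy, above the reactant at its lowest located minimum. The enthalpy of activation is the difference in enthalpy between the transition state and the reactant, which adds thermal energy and the pressure-volume term to the electronic and zero-point energies. On that scale the calculation has a barrier of 9.3 kcal/mol at ωB97M-V/def2-TZVP//B3LYP-D3(BJ)/def2-SVP in the gas phase, in enthalpy, above the reactant at its lowest located minimum. The free-energy treatment yields a barrier of 8.8 kcal/mol at ωB97M-V/def2-TZVP//B3LYP-D3(BJ)/def2-SVP in the gas phase, in free energy (harmonic, 1 atm), above the reactant at its lowest located minimum. Treating the low modes after Grimme leaves a barrier of 8.8 kcal/mol at ωB97M-V/def2-TZVP//B3LYP-D3(BJ)/def2-SVP in the gas phase, in free energy (low modes after Grimme, 1 atm), above the reactant at its lowest located minimum. A change of standard state gives a barrier of 8.8 kcal/mol at ωB97M-V/def2-TZVP//B3LYP-D3(BJ)/def2-SVP in the gas phase, in free energy (harmonic, 1 M), above the reactant at its lowest located minimum and, with the Grimme treatment, a barrier of 8.8 kcal/mol at ωB97M-V/def2-TZVP//B3LYP-D3(BJ)/def2-SVP in the gas phase, in free energy (low modes after Grimme, 1 M), above the reactant at its lowest located minimum.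

The path supplies a second starting point, with a barrier of 11.0 kcal/mol at ωB97M-V/def2-TZVP//B3LYP-D3(BJ)/def2-SVP in the gas phase, in electronic energy, above the minimum at the reactant end of the path.

That leaves the question of where the step leads. The step has a -32.3 kcal/mol reaction energy at B3LYP-D3(BJ)/def2-SVP in the gas phase, in electronic energy, between the minima at the two ends of the path. It also has a -34.5 kcal/mol reaction energy at ωB97M-V/def2-TZVP//B3LYP-D3(BJ)/def2-SVP in the gas phase, in electronic energy, between the minima at the two ends of the path. The products show a -33.1 kcal/mol reaction energy at ωB97M-V/def2-TZVP//B3LYP-D3(BJ)/def2-SVP in the gas phase, in electronic energy, between the separate, relaxed molecules of the two sides. The blind forecast of -40.0 kcal/mol for the reaction energy in electronic energy between the separate, relaxed molecules of the two sides at ωB97M-V/def2-TZVP//B3LYP-D3(BJ)/def2-SVP in the gas phase was 6.9 kcal/mol too low.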